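`CN(C)c1ccc([C@@H:2]2[CH:8]=[CH:6][CH2:3]2)cc1>>CN(C)c1ccc(/[CH:2]=[CH:8]/[CH:6]=[CH2:3])cc1`

`Fc1c(F)c(F)c([C@@H:2]2[CH:8]=[CH:6][CH2:3]2)c(F)c1F>>Fc1c(F)c(F)c(/[CH:2]=[CH:8]/[CH:6]=[CH2:3])c(F)c1F`

Each of the two reactions drawn here, read from left to right, is an electrocyclic ring opening of a cyclobutene.

Same in both the 4-(dimethylamino)phenyl member and the pentafluorophenyl member: a cyclobutene core, a four-membered carbon ring with one double bond and one aryl group on a ring carbon. Going round the ring, the atoms are C2, C8, C6 and C3. C2 carries the aryl group and one hydrogen and is a stereocentre as drawn, C8 and C6 are the alkene carbons, and C3 is the methylene carbon, bonded to C6 and C2.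

Bond changes, identical for both members: C2-C3 breaks, and that opens the ring. C2-C8 rises to a double bond, C6-C3 rises to a double bond, and C8-C6 drops to a single bond.

The one group changed is the aryl group on C2. It stands directly on a reacting atom: C2 loses the C2-C3 bond and ends up in a double bond. In the 4-(dimethylamino)phenyl member it is a benzene ring with a dimethylamino group on the carbon opposite the point of attachment and hydrogens on the other four ring carbons. In the pentafluorophenyl member a fluorine stands on each of the five ring carbons other than the point of attachment. Nitrogen and fluorine stay on the aryl ring, away from the reacting atoms.

Each product is an open-chain butadiene with the aryl group on C2, the C2-C8 double bond drawn trans, and C3 as the terminal methylene.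

Two barriers that lie 1.0 kcal/mol or less apart count as too close to call; no structure is optimised anew in the solvent model: the geometries are the gas-phase ones; the kind of energy and the level stay the same throughout: electronic energy, at B3LYP-D3(BJ)/def2-SVP; either member's barrier starts from the reactant at its lowest located minimum.

The 4-(dimethylamino)phenyl member comes to a barrier of 25.7 kcal/mol in the gas phase, the pentafluorophenyl member to one of 28.2 kcal/mol: the two lie 2.5 kcal/mol apart, and the 4-(dimethylamino)phenyl member has the lower barrier.

In a conductor-like polarizable continuum model of acetonitrile one finds a barrier of 25.1 kcal/mol for the 4-(dimethylamino)phenyl member and of 28.3 kcal/mol for the pentafluorophenyl member; the gap is 3.2 kcal/mol, and the lower barrier is the 4-(dimethylamino)phenyl member's.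

The barriers move by -0.6 kcal/mol for the 4-(dimethylamino)phenyl member and by +0.1 kcal/mol for the pentafluorophenyl member between the gas phase and the conductor-like model of acetonitrile; the gap, the pentafluorophenyl member's barrier less the 4-(dimethylamino)phenyl member's, goes from +2.5 kcal/mol to +3.2 kcal/mol: a move of 0.7 kcal/mol.

With 177 pairs of 120 reactions of this class counted, the same change of medium moves a barrier by 0.2 kcal/mol in the median and a pair's gap by 0.2 kcal/mol, sizes without sign; eight of ten gaps move by 0.4 kcal/mol or less; the order that is called in the gas phase, in 110 pairs, stands in the conductor-like model of acetonitrile in 108, is turned round in none and is too close to call in 2; this pair is one of those counted.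

With a further pair of the class in view, take the gap in the gas phase as the estimate of the gap in the conductor-like model of acetonitrile, usually to within 0.4 kcal/mol; the barriers themselves move no further in this class: 0.2 kcal/mol in the median against 0.2 kcal/mol; the 0.4 kcal/mol comes from the spread of the gaps' moves and holds nothing of the error of the continuum model.

This pair's gap moves by 0.7 kcal/mol, beyond the 0.4 kcal/mol that eight of ten keep; the 4-(dimethylamino)phenyl member has the lower barrier in the gas phase and in the conductor-like model of acetonitrile alike: the order holds.

How often such an estimate holds was counted on some computed cases of the class; for further cases it may hold less often.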